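Bonds to track in `O=[N+](c1c(cc(N2CCN(C)CC2)cc1)-n1[n:5]cccc1=O)[O-].c1(F)ccc([CH2:1][Br:9])cc1>>O=[N+](c1c(cc(cc1)N1CCN(C)CC1)-n1[n+:5]([CH2:1]c2ccc(F)cc2)cccc1=O)[O-].[Br-:9]`: N5-C1 forms, C1-Br9 breaks. In kind, the step is a halide displacement at carbon by the ring nitrogen of a pyridine-type ring. Reading the drawing: N5 is a ring atom, bonded to the ring nitrogen that carries the aryl group, and that second nitrogen is bonded to the carbonyl carbon. C1 is the methylene carbon of the fluorobenzyl bromide, bonded to Br9 on the left of the arrow. On the right, N5 bears C1 and a formal positive charge, and Br9 is a bromide anion. I want to keep straight what "the barrier" of this one saddle point means. How high is it? What happens to that number when I leave bare electronic energy? And what happens to it when I move the zero?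

Convention for these notes: gas-phase electronic energy is meant, measured from the separated molecules, unless said otherwise. OrbMol v2 (a neural network potential) produced both energies and geometries. For the step as drawn, the calculation shows a 24.3 kcal/mol barrier, in electronic energy, above the separated molecules. The path started from a single starting conformer.

Now the kind of energy. Low modes after Grimme: each vibration's entropy lies between that of a harmonic oscillator and that of a free rotor, the softer the vibration the closer to the rotor, while zero-point energy and enthalpy stay harmonic. On the scale of free energy (298 K, 1 atm, Grimme's treatment of low modes), the barrier from the separated molecules stands 14.9 kcal/mol higher than in electronic energy. The free-energy figure to note down is a 39.2 kcal/mol barrier, in free energy, above the isolated molecules.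

Now the zero. Two partners give two candidates for it: the separate molecules, or the pair that they form. The electronic barrier is 8.3 kcal/mol higher from the partners' complex than from the isolated molecules. The same saddle point then carries a 32.6 kcal/mol barrier, in electronic energy, above the complex of the two partners. Its free-energy figure on that zero is a 33.1 kcal/mol barrier, in free energy, above the two partners' complex. The potential approximates ωB97M-V in def2-TZVPD.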